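`C[CH2:5][OH:3].COC(=O)OC[CH:4]=[O:7]`

Notes on this step, for later. C5 carries a methyl group, a hydroxyl group (O3 with H3) and H5. C4 is the aldehyde carbon, double-bonded to O7, and its neighbour is a methylene that carries the oxygen of a methyl carbonate group. The step as drawn: `C[CH2:5][OH:3].COC(=O)OC[CH:4]=[O:7]>>C[CH:5]=[O:3].COC(=O)OC[CH2:4][OH:7]`. Two bonds form, H5-C4 and H3-O7, and two break, H5-C5 and O3-H3. In the same step C5-O3 rises to a double bond and C4-O7 drops to a single bond. The step drawn here, read from left to right, is an uncatalysed transfer of two hydrogens from an alcohol to a carbonyl group.

What to expect from the structures alone? The forecaster reasoned that the hydride would have to leave a carbon with nothing activating it. It reasoned that C4 would be only weakly electrophilic with no Lewis acid present. It expected the carbonate group to make C4 a somewhat better hydride acceptor. The methyl on C5 should help the departing hydride a little. The forecaster concluded that these effects should lower the barrier a little and that the step would stay hard to reach.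

On the reaction energy the forecaster reasoned that both sides hold the same count of bonds. It argued that the oxygen substituent beside the carbonyl would destabilise the carbonate-bearing aldehyde and would be better tolerated in the alcohol. That should make the exchange run downhill.

Now the energies. Here the level is ωB97M-V/def2-TZVP//B3LYP-D3(BJ)/def2-SVP in the gas phase, energies are told in electronic energy and a barrier is measured from the separated molecules, save where something else is named. The calculation gives a barrier that comes to 26.8 kcal/mol above the separated molecules, in electronic energy at ωB97M-V/def2-TZVP//B3LYP-D3(BJ)/def2-SVP in the gas phase. On the height of that climb, the blind forecast of 35.0 kcal/mol for the barrier in electronic energy above the separated molecules at ωB97M-V/def2-TZVP//B3LYP-D3(BJ)/def2-SVP in the gas phase came out 8.2 kcal/mol too high.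

The separated molecules are one starting point for the count. The two partners can also sit together before they react. That second zero carries a barrier that comes to 33.3 kcal/mol above the complex of the two partners, in electronic energy at ωB97M-V/def2-TZVP//B3LYP-D3(BJ)/def2-SVP in the gas phase. For the gap between the two zeros, counted from the complex of the two partners the barrier in electronic energy at B3LYP-D3(BJ)/def2-SVP in the gas phase is 9.8 kcal/mol higher than counted from the separated molecules. The depth of the complex is no sharp number here: in a double-zeta basis close partners borrow each other's basis functions, and that lowers both the complex and the transition state by a few kcal/mol against the separated molecules.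

Next, the level of theory, with the geometries untouched. Keeping the structures of the saddle point and of the minima on both sides as B3LYP-D3(BJ)/def2-SVP gave them, the barrier in electronic energy above the separated molecules in the gas phase is 17.6 kcal/mol at B3LYP-D3(BJ)/def2-SVP, 22.7 kcal/mol at B3LYP-D3(BJ)/def2-TZVP, 25.3 kcal/mol at M06-2X/def2-TZVP, 21.4 kcal/mol at ωB97X-D/def2-SVP and 26.8 kcal/mol at ωB97M-V/def2-TZVP. Each shift is counted against the level that made the geometries. One shift keeps the functional: from B3LYP-D3(BJ)/def2-SVP to B3LYP-D3(BJ)/def2-TZVP//B3LYP-D3(BJ)/def2-SVP the barrier, counted from the separated molecules, rises by 5.1 kcal/mol; both barriers are in electronic energy in the gas phase. Another keeps the basis set: from B3LYP-D3(BJ)/def2-SVP to ωB97X-D/def2-SVP//B3LYP-D3(BJ)/def2-SVP the barrier, counted from the separated molecules, rises by 3.8 kcal/mol; both barriers are in electronic energy in the gas phase. A third swaps both: from B3LYP-D3(BJ)/def2-SVP to M06-2X/def2-TZVP//B3LYP-D3(BJ)/def2-SVP the barrier, counted from the separated molecules, rises by 7.7 kcal/mol; both barriers are in electronic energy in the gas phase.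

Last, where the step leads. The path ends with a -4.8 kcal/mol reaction energy between the minima at the two ends of the path, in electronic energy at ωB97M-V/def2-TZVP//B3LYP-D3(BJ)/def2-SVP in the gas phase. The geometry's own level has a -5.7 kcal/mol reaction energy between the minima at the two ends of the path, in electronic energy at B3LYP-D3(BJ)/def2-SVP in the gas phase. The step also has a -4.7 kcal/mol reaction energy between the separate, relaxed molecules of the two sides, in electronic energy at ωB97M-V/def2-TZVP//B3LYP-D3(BJ)/def2-SVP in the gas phase. The blind forecast of -4.0 kcal/mol for the reaction energy in electronic energy between the separate, relaxed molecules of the two sides at ωB97M-V/def2-TZVP//B3LYP-D3(BJ)/def2-SVP in the gas phase came out 0.7 kcal/mol too high, which counts as a hit.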